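The bonds at stake belong to this step: `[Au+:2]<-1(<-[C:7](C[NH:6][C:1]([C@@H]2[C@H]([C@H](O)[C@H]([C@@H]([O:5]2)NC(=O)c2ccc(c(c2)F)F)O)[OH:3])=[O:8])#[CH:4]1)<-[P](C)(C)C>>[Au:2](<-[P](C)(C)C)/[CH:4]=[C:7]1/[O:8][C:1]([C@H]2[O:5][C@@H](NC(=O)c3cc(c(F)cc3)F)[C@@H]([C@@H](O)[C@@H]2[OH:3])O)=[NH+:6]C1`. As the drawing has it, C7-O8 forms, and Au2-C7 breaks. The step is the attack of an amide oxygen on an alkyne bound to gold. In the starting complex Au2 bears trimethylphosphine, and its other partner is the terminal alkyne C4-C7. Arrows in the drawing mark ligand atoms that lend electrons to the metal, and arrows from neighbouring carbons stand together for one side-on hold. OrbMol v2 (a neural network potential) produced structures and energies. C7 carries a methylene group, whose nitrogen neighbour bears H6 and joins the amide carbon C1, with O8 on C1. C1 sits on a six-membered sugar ring that contains O5 and carries hydroxyl groups, one of them ending in H3, along with a difluorobenzoyl amide. The end form holds a five-membered ring of C7, O8, C1, nitrogen and the methylene carbon, with gold on C4. The complex is a cation with one charge, treated without a counterion.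

The forecaster saw the structures, the type of step, the method and a remark on the start, but no number. The forecaster read the metal as a linear cationic gold centre, with the strongly donating phosphine opposite the alkyne making it a moderately good acceptor and later anchoring the vinyl gold product through a firm sigma bond to C4. With a terminal alkyne, gold was taken to sit already somewhat slipped toward C4, leaving C7 the more electrophilic carbon and favouring the five-membered exo closure. The forecaster judged O8 a good donor, made electron-rich by the lone pair of the amide nitrogen, and reasoned that the short methylene tether held it near. Against that it weighed a cost, reasoning that the ring had to bend, the amide had to adopt the correct conformation, and any hydrogen bonds from the sugar hydroxyl groups to the amide or alkyne in the first minimum had to be given up. The forecaster therefore looked for a modest barrier and an early to middle transition state, with gold sliding onto C4 as Au2-C7 stretched. The product, trading a pi complex for a gold-carbon sigma bond and a carbon-oxygen bond, with the positive charge spread over an oxazolinium ring and its nitrogen-hydrogen group free to meet nearby oxygen atoms, seemed moderately downhill in the gas phase.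

The calculation gives the following geometry. At the transition state C7-O8 is 2.16 Å, in the second minimum 1.48 Å. Au2-C7 stands at 2.73 Å at the transition state, against 2.34 Å in the first minimum and 3.01 Å in the second minimum. At the saddle point Au2-C4 measures 2.12 Å; it is 2.26 Å in the first minimum and 2.06 Å in the second minimum. In the first minimum the angle Au2-C4-C7 is 78°, at the transition state 105°, in the second minimum 125°. C4-C7 goes from 1.22 Å in the first minimum to 1.24 Å at the transition state and to 1.31 Å in the second minimum. O8-C1 passes from 1.23 Å through 1.24 Å at the transition state to 1.29 Å. OrbMol v2 imitates ωB97M-V/def2-TZVPD, and a small network taught at this level on similar steps corrected its electronic energies. For the contacts around the sugar ring, H6···O5 is 2.1 Å in the first minimum, 2.1 Å at the saddle point and 2.2 Å in the second minimum, and H3···O8 passes from 2.1 Å through 2.3 Å at the saddle to 2.5 Å. Energies are gas-phase electronic energy, counted from the first minimum. The step carries a barrier of 11.9 kcal/mol. The barrier comes from one starting conformer. Counted from the start, the final form is 2.5 kcal/mol lower, leaving a barrier of 14.4 kcal/mol for the way back. Only this step of the cycle was calculated.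

Set against these results, the guess of 11.0 kcal/mol for the barrier lay 0.9 kcal/mol too low. On the end minus the start the forecaster named -11.0 kcal/mol, which is 8.5 kcal/mol too low. On C7-O8 in the transition state the forecaster gave 2.05 Å, which is 0.11 Å too short. The guess of 2.75 Å for Au2-C7 at the saddle point was 0.02 Å too long.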